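`CC(C)[SiH2:4][C:1](C)=[O:3]`

Which bonds change between C1, O3 and Si4 in the step `CC(C)[SiH2:4][C:1](C)=[O:3]>>CC(C)[SiH2:4][O:3][C:1]C`, and what does each of these atoms bear in the product?

On the left, C1 is the carbonyl carbon of an acetyl group: it carries a methyl group, a double bond to O3 and a single bond to Si4. O3 is a terminal oxygen with C1 as its one neighbour. Si4 carries two hydrogens and an isopropyl group, and its fourth bond is the one to C1. The molecule as drawn has no ring and no formal charge, and every heavy atom in it is a carbon except O3 and Si4. The step drawn here, read from left to right, is a 1,2-shift of silicon from carbon to oxygen in an acylsilane.

The three reacting atoms stand in a chain in the drawing of the reactant, O3, C1, Si4, with C1 in the middle. One molecule stands on each side of the arrow, and nothing is added or lost, so reactant and product are isomers. The bond Si4-C1 breaks. The bond Si4-O3 forms as the new bond. The bond C1-O3 drops to a single bond. These three changes belong to the same step. The methyl group on C1 and the isopropyl group on Si4 have no bond that changes, and no hydrogen changes its atom. In the product, O3 bridges C1 and Si4 through two single bonds, and C1 has two neighbours, the methyl group and O3, as a carbene carbon with no formal charge.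

Both barriers count from the reactant at its lowest located minimum, at B3LYP-D3(BJ)/def2-SVP in the gas phase, with geometries and harmonic frequencies of that level; in this class one molecule passes through the saddle point. Vibrations keep half a quantum each even at absolute zero: the zero-point energy; its change on the way to the saddle point goes into the barrier. The barrier goes from 36.6 kcal/mol in electronic energy to 35.7 kcal/mol with zero-point energy: by -0.9 kcal/mol. Over 81 counted reactions of the class: a median of -0.7 kcal/mol, -1.1 kcal/mol to -0.4 kcal/mol for four in five. A margin of 0.4 kcal/mol around the electronic barrier less 0.7 kcal/mol took in at least four in five of these reactions: keep it for a further reaction. Here: 36.6 kcal/mol less 0.7 kcal/mol leaves 35.9 kcal/mol, against 35.7 kcal/mol computed: 0.2 kcal/mol apart, inside the margin. On the same geometries the more reliable ωB97M-V/def2-TZVP gives this step an electronic barrier of 29.3 kcal/mol.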